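Start with the drawing, pentafluorophenyl case: `O=[N+]([O-])/[CH:8]=[CH:1]/[CH:2]=[CH2:9].Fc1c(F)c(F)c(C[CH:4]=[O:6])c(F)c1F>>O=[N+]([O-])[C@H:8]1[CH:1]=[CH:2][CH2:9][O:6][C@H:4]1Cc1c(F)c(F)c(F)c(F)c1F`. The nitro group sits on C8, one end of the carbon chain C8, C1, C2, C9. The other end, C9, is a bare methylene end. The aldehyde brings C4 and O6, and C4 also carries a methylene that holds the aryl ring. C8-C4 forms and C9-O6 forms, closing a ring of six atoms in the product. In the same step C8-C1 drops to a single bond, C1-C2 rises to a double bond, C2-C9 drops to a single bond and C4-O6 drops to a single bond.

The other case is the same diene with a different aldehyde: `O=[N+]([O-])/[CH:8]=[CH:1]/[CH:2]=[CH2:9].Brc1ccc(C[CH:4]=[O:6])cc1>>O=[N+]([O-])[C@H:8]1[CH:1]=[CH:2][CH2:9][O:6][C@H:4]1Cc1ccc(Br)cc1`. One thing changes, the ring: pentafluorophenyl against 4-bromophenyl. That ring hangs on the methylene attached to C4, one carbon removed from a reacting atom.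

The forecaster reasoned that the nitro group would make the diene strongly electron-poor. It reasoned that the lone pair of O6 would donate into the diene at C9, and it judged this the leading interaction. It thought the 4-bromophenyl ring would be mildly withdrawing and the pentafluorophenyl ring strongly withdrawing. The methylene should weaken that effect without removing it. The forecaster reasoned that the stronger pull would make O6 a poorer donor. C4 should also become somewhat more electrophilic, but the forecaster judged that help secondary. The forecaster expected the 4-bromophenyl member to have the lower barrier, and it guessed a definite gap between the two.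

Setting for the energies: the setting, unless another is named: electronic energy, ωB97M-V/def2-TZVP//B3LYP-D3(BJ)/def2-SVP, the gas phase, with a barrier measured from the separated molecules. On direction, the blind forecast that the 4-bromophenyl member would have the lower barrier holds: the barrier in electronic energy above the separated molecules at ωB97M-V/def2-TZVP//B3LYP-D3(BJ)/def2-SVP in the gas phase for the pentafluorophenyl member, 21.6 kcal/mol, is higher than that for the 4-bromophenyl member, 20.2 kcal/mol. As to size, the blind forecast of 1.5 kcal/mol for the gap by which the 4-bromophenyl member would lie below the other, both barriers taken in electronic energy above the separated molecules at ωB97M-V/def2-TZVP//B3LYP-D3(BJ)/def2-SVP in the gas phase, came out 0.1 kcal/mol too large, which counts as a hit. Member to member, the barrier in electronic energy above the separated molecules at ωB97M-V/def2-TZVP//B3LYP-D3(BJ)/def2-SVP in the gas phase of the pentafluorophenyl member lies 1.4 kcal/mol above that of the 4-bromophenyl member.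

Now the two transition states. Each is endo, with its reacting atoms in a ring of six atoms. The varied ring stands one carbon from C4, and the bond to ask about then is C8-C4, with C9-O6 beside it. A note on terms: charges are IAO charges and bond orders are Wiberg bond orders in the IAO basis, at B3LYP-D3(BJ)/def2-SVP. Side by side, the two members are about the same in the C8-C4 distance, the C9-O6 distance, the charge on C8, the charge on C9, the charge on C4 and the charge on O6, all at the transition state. For the pentafluorophenyl member, at the transition state of the pentafluorophenyl member, C9-O6 and C8-C4 are about equally far along. Along the path, the transition state is central in both members.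

Where the step ends, the reaction energy in electronic energy between the separate, relaxed molecules of the two sides at ωB97M-V/def2-TZVP//B3LYP-D3(BJ)/def2-SVP in the gas phase for the 4-bromophenyl member, -27.9 kcal/mol, is lower than that for the pentafluorophenyl member, -26.6 kcal/mol. Last comes the geometry's own method, where the barrier in electronic energy above the separated molecules at B3LYP-D3(BJ)/def2-SVP in the gas phase for the 4-bromophenyl member, 13.4 kcal/mol, is lower than that for the pentafluorophenyl member, 14.7 kcal/mol.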